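Look at the reaction as drawn and note what the reacting atoms carry: `c1ccc(S[C:1]([CH:7]=[CH2:6])=[CH2:4])cc1.FC(F)[CH:8]=[O:9]>>FC(F)[C@@H:8]1[CH2:6][CH:7]=[C:1](Sc2ccccc2)[CH2:4][O:9]1`. You see a phenylthio group on C1 of the diene `[CH2:6]=[CH:7][C:1](=[CH2:4])Sc1ccccc1`, and C4 and C6 are methylene ends. On the aldehyde `[O:9]=[CH:8]C(F)F`, C8 carries a difluoromethyl group and is double-bonded to O9.

As drawn, from left to right, this step is a hetero-Diels-Alder reaction of a diene with a heterodienophile.

Which bonds must change? C6-C8 forms and C4-O9 forms. C7-C1 rises to a double bond, while C6-C7, C1-C4 and C8-O9 each drop to a single bond. The product `FC(F)[C@@H:8]1[CH2:6][CH:7]=[C:1](Sc2ccccc2)[CH2:4][O:9]1` is a six-membered ring that contains O9.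

How high should the climb be? The forecaster reasoned that the sulfur on C1 would donate electron density into the diene. It reasoned that the difluoromethyl group would make C8 strongly electrophilic. The forecaster argued that a carbonyl group would be a poor two-atom partner because its pi bond is strong and polarized. It expected the fluorine activation to compensate considerably.

And the energy of the whole step? The forecaster reasoned that two pi bonds would give way to two sigma bonds, one of them a carbon-oxygen bond. It thought the fluorinated aldehyde would start somewhat destabilized. Losing the conjugation of sulfur with the full diene should trim the release a little. It expected a clearly downhill cyclization.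

Now you can turn to the calculation. The level is ωB97M-V/def2-TZVP//B3LYP-D3(BJ)/def2-SVP in the gas phase, the energies are given in electronic energy and a barrier is counted from the separated molecules, unless something else is named. It finds a barrier of 18.2 kcal/mol in electronic energy above the separated molecules at ωB97M-V/def2-TZVP//B3LYP-D3(BJ)/def2-SVP in the gas phase. The blind forecast of 22.0 kcal/mol for the barrier in electronic energy above the separated molecules at ωB97M-V/def2-TZVP//B3LYP-D3(BJ)/def2-SVP in the gas phase turned out 3.8 kcal/mol too high.

What do other levels make of this saddle point? Keeping the structures of the saddle point and of the minima on both sides as B3LYP-D3(BJ)/def2-SVP gave them, the barrier in electronic energy above the separated molecules in the gas phase is 10.7 kcal/mol at B3LYP-D3(BJ)/def2-SVP, 9.5 kcal/mol at B3LYP-D3(BJ)/6-31G(d), 19.3 kcal/mol at ωB97X-D/def2-TZVP and 18.2 kcal/mol at ωB97M-V/def2-TZVP. How far do the shifts go? With B3LYP-D3(BJ)/def2-SVP as the reference, B3LYP-D3(BJ)/6-31G(d)//B3LYP-D3(BJ)/def2-SVP gives a barrier, counted from the separated molecules, that is 1.2 kcal/mol lower, in electronic energy in the gas phase. For the second comparison, with B3LYP-D3(BJ)/def2-SVP as the reference, ωB97X-D/def2-TZVP//B3LYP-D3(BJ)/def2-SVP gives a barrier, counted from the separated molecules, that is 8.6 kcal/mol higher, in electronic energy in the gas phase.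

Where does the step lead? The path ends with a reaction energy that comes to -28.9 kcal/mol in electronic energy between the minima at the two ends of the path at ωB97M-V/def2-TZVP//B3LYP-D3(BJ)/def2-SVP in the gas phase. The calculation also has a reaction energy that comes to -26.5 kcal/mol in electronic energy between the minima at the two ends of the path at B3LYP-D3(BJ)/def2-SVP in the gas phase. The step brings a reaction energy that comes to -34.3 kcal/mol in electronic energy between the separate, relaxed molecules of the two sides at ωB97M-V/def2-TZVP//B3LYP-D3(BJ)/def2-SVP in the gas phase. The blind forecast of -20.0 kcal/mol for the reaction energy in electronic energy between the separate, relaxed molecules of the two sides at ωB97M-V/def2-TZVP//B3LYP-D3(BJ)/def2-SVP in the gas phase turned out 14.3 kcal/mol too high.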